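Trust nothing yet but the drawing. Start at the reactant end of the path, where every bond stands as drawn on the left: `CS(=O)(=O)[N:1]=[N+:7]=[N-:8].C1COC([C:6]#[CH:2])O1>>CS(=O)(=O)[n:1]1[n:7][n:8][cH:2][c:6]1C1OCCO1`. The step drawn here, read from left to right, is a 1,3-dipolar cycloaddition of an azide to an alkyne.

Read the left side atom by atom. A methanesulfonyl group stands on N1, N1 is joined to N7, and N7 is joined to N8, the terminal nitrogen. N7 carries a formal positive charge and N8 a formal negative one. In the second molecule, C6 and C2 share a triple bond; C6 carries the ring with two oxygens, and C2 carries the hydrogen.

Now the right side. The product contains a five-membered ring of three nitrogens and two carbons. Trace it by label: N1, N7, N8, C2, C6, and back to N1. Two bonds form to close it, N1-C6 and N8-C2. So the nitrogen with the sulfonyl group pairs with the carbon that carries the ring with two oxygens, and the terminal nitrogen pairs with the carbon that carries the hydrogen. C6 and C2 stay joined to each other in the new ring.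

The drawing is silent on cost and on place along the path. A sceptic wants the terms of any number stated at the outset. Unless something else is named, barriers are counted from the complex of the two partners and given in electronic energy, in the gas phase, at B3LYP-D3(BJ)/def2-SVP. The bond orders are of Wiberg's kind, in the IAO basis.

How far apart do N1 and C6 stand, and N8 and C2? 2% of the way along the stretch of the path in which the bonds change, the electronic energy at B3LYP-D3(BJ)/def2-SVP in the gas phase lies 12.9 kcal/mol above the complex of the two partners; N1-C6 measures 2.42 Å (bond order 0.07), N8-C2 measures 2.53 Å (0.07).

Where on the way does the transition state lie? The transition state comes at 32% of the stretch of the path in which the bonds change.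

And how far have the changing bonds come there? Judged by how far the bond changes have come at the transition state, 22% on average (under 40% early, over 60% late), the transition state is early; the per cent of the stretch says where it lies on the way, which is another measure.

How high is the climb to it? The calculation gives a 19.1 kcal/mol barrier at B3LYP-D3(BJ)/def2-SVP in the gas phase, in electronic energy, above the complex of the two partners, and a 22.8 kcal/mol barrier at ωB97M-V/def2-TZVP//B3LYP-D3(BJ)/def2-SVP in the gas phase, in electronic energy, above the complex of the two partners beside it.

Along the path the bonds change in one stage.

Return now to N1 and C6, and to N8 and C2. What separates each pair at the far side of the stretch? 98% of the way along the stretch of the path in which the bonds change, the electronic energy at B3LYP-D3(BJ)/def2-SVP in the gas phase lies 42.7 kcal/mol below the complex of the two partners; N1-C6 measures 1.50 Å (bond order 1.11), N8-C2 measures 1.40 Å (1.26). The path goes on beyond the point at 98% of that stretch: the energy there is still 19.1 kcal/mol above the minimum at the product end of the path. For the step as drawn, the calculation finds a -61.8 kcal/mol reaction energy at B3LYP-D3(BJ)/def2-SVP in the gas phase, in electronic energy, between the minima at the two ends of the path.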